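I start at the reactant end of the path, with the reaction as drawn: `FC(F)(F)C1(C(F)(F)F)CC[C:9](=[O+:3][O-:4])[CH2:2]C1>>FC(F)(F)C1(C(F)(F)F)CC[C:9]([O:3][OH:4])=[CH:2]C1`. I read the left side. The ring has six carbons. One ring carbon carries two trifluoromethyl groups. C9 stands across the ring from that carbon. C9 is double-bonded to O3. O3 carries the formal plus charge, and O4, bonded only to O3, carries the formal minus charge. C2 is a ring carbon next to C9. It holds two hydrogens, and H2 is one of them. The other ring neighbour of C2 is a methylene carbon, and that methylene is joined to the carbon with the trifluoromethyl groups. Good, that settles who is who.

I read along the chain: C2, C9, O3, O4. That is four atoms in a row, with H2 on C2 at one end and O4 at the other. The step drawn here, read from left to right, is a 1,4-shift of a hydrogen from the syn alkyl group of a carbonyl oxide to its end oxygen.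

Now the right side. O4 holds the former H2. O3 sits between C9 and O4. Neither oxygen has a formal charge. C2 holds one hydrogen. The ring is still there, and the two trifluoromethyl groups stay where they were. I commit to that reading and write down the bookkeeping. H2-C2 breaks. H2-O4 forms. C2-C9 rises to a double bond. C9-O3 drops to a single bond.

Now I need a scale. Here the level is B3LYP-D3(BJ)/def2-SVP in the gas phase, energies are told in electronic energy and a barrier is measured from the minimum at the reactant end of the path, save where something else is named. For the bonds, charges are IAO charges and bond orders are Wiberg bond orders in the IAO basis. Along the path the bonds change in one stage.

Where does the transition state lie? The transition state comes at 35% of the stretch of the path in which the bonds change. How high is the climb to it? The calculation arrives at a barrier of 14.7 kcal/mol at B3LYP-D3(BJ)/def2-SVP in the gas phase, in electronic energy, above the minimum at the reactant end of the path. Beside it stands a barrier of 14.2 kcal/mol at ωB97M-V/def2-TZVP//B3LYP-D3(BJ)/def2-SVP in the gas phase, in electronic energy, above the minimum at the reactant end of the path. What kind of transition state is this by the bond orders? Early or late is judged here by the bond orders: on average the two forming and breaking bonds have come 42% of their way at the transition state (early under 40%, late over 60%), which makes it central; the place on the way, in per cent of the stretch, is a second measure.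

I turn to H2 and its two partners, C2 and O4. 51% of the way along the stretch of the path in which the bonds change, the electronic energy at B3LYP-D3(BJ)/def2-SVP in the gas phase lies 6.2 kcal/mol above the minimum at the reactant end of the path; H2-O4 measures 1.10 Å (bond order 0.64), H2-C2 measures 1.58 Å (0.21). I stay with H2-O4 and H2-C2 and move on along the path. 97% of the way along that stretch, the energy lies at -10.5 kcal/mol; H2-O4 measures 0.98 Å (bond order 0.81), H2-C2 measures 2.02 Å (0.04). The path goes on beyond the point at 97% of that stretch: the energy there is still 9.2 kcal/mol above the minimum at the product end of the path. In the calculation, the step has a reaction energy of -19.7 kcal/mol at B3LYP-D3(BJ)/def2-SVP in the gas phase, in electronic energy, between the minima at the two ends of the path.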